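Which bonds change in `C1C[N+:7]([O-:3])=[CH:4]C1.CN(C)[C:2]#[N:6]>>CN(C)[C:2]1=[N:6][C@@H:4]2CCC[N:7]2[O:3]1`, and what stands at the reacting atoms?

As drawn, from left to right, this step is a 1,3-dipolar cycloaddition of a nitrone to a nitrile.

Two bonds form: C4-N6 and O3-C2. C4-N7, a double bond in the nitrone, drops to a single bond. N6-C2, a triple bond in the nitrile, is a double bond in the product.

The nitrone is a ring of five atoms: N7, C4 and three methylene carbons. N7 bears a formal positive charge, and O3, bonded to N7 outside the ring, bears a formal negative charge; C4 bears one hydrogen. The nitrile is dimethylcyanamide: C2 bears a dimethylamino group through its nitrogen, and N6 is the terminal atom, bonded to C2 alone.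

The product is a neutral bicycle with no formal charges. O3, C2, N6, C4 and N7 make a new ring of five atoms, and this ring shares C4-N7 with the ring that came from the nitrone. In it, C2 bears O3, N6 and the dimethylamino group. C4 bears N6, N7, a methylene carbon and its hydrogen, and it is drawn as a stereocentre of one configuration.

A reaction energy is the difference between the separate, relaxed molecules of the two sides; both levels are run on one set of geometries, from B3LYP-D3(BJ)/def2-SVP; all energies are electronic energies in the gas phase.

From B3LYP-D3(BJ)/def2-SVP to B3LYP-D3(BJ)/def2-TZVP this step's reaction energy goes from -35.4 kcal/mol to -27.2 kcal/mol: a shift of +8.2 kcal/mol.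

Over 67 counted steps of this class, the shift has its median at +7.3 kcal/mol; +6.0 kcal/mol to +8.2 kcal/mol holds eight of ten; this step, one of those counted, lies at the upper end of that span.

For a further step in this class, the reaction energy at B3LYP-D3(BJ)/def2-TZVP is estimated as the one at B3LYP-D3(BJ)/def2-SVP plus 7.3 kcal/mol; the margin is 1.3 kcal/mol, that span's farthest reach from its median; that margin is on the change of level alone.

Applied to this step, the rule turns -35.4 kcal/mol into -28.1 kcal/mol (plus 7.3 kcal/mol); the value computed at B3LYP-D3(BJ)/def2-TZVP is -27.2 kcal/mol; 0.9 kcal/mol apart, inside the margin.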